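Two methyl groups stand at the ends of the reacting chain in `C[C:7]#[N+:1][CH-:4]/[CH:8]=[C:9](/c1cccc(Cl)c1)[CH3:2]>>C/[CH:7]=[N:1]/[CH:4]=[CH:8]\[C:9](c1cccc(Cl)c1)=[CH2:2]`: one on the nitrile carbon C7 and one, C2, on the alkene carbon C9, which also bears a meta-chlorophenyl group. The step drawn here, read from left to right, is a [1,6] shift of hydrogen from a methyl group, cis to the dipole on the far carbon of the vinyl group, to the nitrile carbon of a C-vinyl nitrile ylide, giving a 2-azatriene. In the reactant, C7 is triply bonded to N1, which carries the formal positive charge, and N1 is singly bonded to C4, which carries the formal negative charge and one hydrogen. C4 is singly bonded to C8, and C8, with one hydrogen of its own, is doubly bonded to C9. The migrating atom is H2, one of the three hydrogens on C2. The H2-C2 bond breaks and the H2-C7 bond forms. C2-C9 rises to a double bond, C9-C8 drops to a single bond, and C8-C4 rises to a double bond. New in the product are a double bond from N1 to C7, which now bears the former H2, and a methylene end at C2; the formal charges are gone. Geometries from B3LYP-D3(BJ)/def2-SVP; on them electronic energies in the gas phase, barriers from the reactant at its lowest located minimum. This step's barrier is 12.6 kcal/mol at B3LYP-D3(BJ)/def2-SVP and 13.6 kcal/mol at B3LYP-D3(BJ)/def2-TZVP: it moves by +1.0 kcal/mol. Eight of ten of the 166 steps of its class computed alike show a move between +1.1 kcal/mol and +1.7 kcal/mol, with a median of +1.4 kcal/mol: this step lies under the lower end of that span. The B3LYP-D3(BJ)/def2-TZVP barrier of a next step computed alike is estimated from its B3LYP-D3(BJ)/def2-SVP barrier by adding the class's median, and 0.3 kcal/mol is the allowance: in eight of ten cases or more a counted step stayed within the allowance. With no median added, this step's two barriers, 12.6 kcal/mol and 13.6 kcal/mol, are 1.0 kcal/mol apart; the sum comes to 14.0 kcal/mol with the median, 0.4 kcal/mol away: outside the allowance. This step is itself among the 166 steps counted.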